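How far along its path does the saddle point of this step lie, and where does that place the step among its like?

At the reactant end of the path, before any bond has started to change, the two molecules are still those on the left of this scheme: `O=[C:3]=[CH:4]F.CC(C)(C)[CH:6]=[O:5]>>CC(C)(C)[C@H:6]1[C@H:4](F)[C:3](=O)[O:5]1`. The step drawn here, read from left to right, is a [2+2] cycloaddition of a ketene with a carbonyl compound to a beta-lactone.

One molecule is fluoroketene, `O=[C:3]=[CH:4]F`. Its central carbon, C3, carries two double bonds, one to an unlabelled oxygen and one to C4. C4 bears one fluorine and one hydrogen. The other molecule is pivalaldehyde, `CC(C)(C)[CH:6]=[O:5]`. Its carbonyl carbon, C6, is double-bonded to O5 and bears one hydrogen and a tert-butyl group, whose quaternary carbon is bonded directly to C6. O5 bears nothing else. Each molecule thus brings a pair of neighbouring reacting atoms: C3 and C4 from the ketene, C6 and O5 from the aldehyde.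

Two bonds form between the molecules. C4-C6 forms, joining the fluorine-bearing carbon of the ketene to the aldehyde carbon. C3-O5 forms, joining the central carbon of the ketene to the aldehyde oxygen. Inside the molecules, C4-C3 drops to a single bond, and C6-O5 drops to a single bond. Both of these atom pairs remain bonded, and no bond breaks in this step. The unlabelled oxygen stays double-bonded to C3 on both sides of the scheme.

The product, `CC(C)(C)[C@H:6]1[C@H:4](F)[C:3](=O)[O:5]1`, holds a four-membered ring. Read around that ring, the atoms run C3, C4, C6, O5 and back to C3. C3 now carries the carbonyl oxygen, and O5 has two single bonds, one to C3 and one to C6. C4 keeps its fluorine and its hydrogen, and C6 keeps its tert-butyl group and its hydrogen. Each of these two carbons now has four single bonds and is a stereocentre, with the configuration as drawn. The fluorine-bearing and the tert-butyl-bearing carbons are neighbours in the ring, joined by the new bond C4-C6.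

A bond's progress is the share made of its change in Wiberg bond order from end to end of the path; the energies, electronic, in the gas phase, at B3LYP-D3(BJ)/def2-SVP, count from the complex of the two partners. 15.4 kcal/mol is the barrier, -36.0 kcal/mol the reaction energy. The saddle point has C4-C6 at 2.46 Å (bond order 0.23) and C3-O5 at 1.75 Å (bond order 0.46). On the mean the two forming bonds have come 32% of their way at the saddle point; the 342 steps of its class computed alike show a median of 34%, eight of ten between 29% and 41%: this step lies inside that span. Cut in two at their median reaction energy, -30.7 kcal/mol, these steps part so: the more downhill half has its saddle points at a median of 32%, the other half at 36%: in this class the two halves do not part clearly; this step is of the more downhill half. Three classes computed alike, in the order of their median reaction energies, each with that median and with the median of how far the bonds have come at its saddle points: 405 steps of the kind a 1,3-dipolar cycloaddition of a sulfine (a thiocarbonyl oxide) to an alkyne: -57.5 kcal/mol, 30%; this step's own class, 342 steps: -30.7 kcal/mol, 34%; 333 steps of the kind a cheletropic loss of carbon monoxide from a cyclic ketone to a diene: +28.4 kcal/mol, 58%. At the more reliable ωB97M-V/def2-TZVP the median reaction energy for the 1,3-dipolar cycloaddition of a sulfine to an alkyne would be about -50 kcal/mol in place of -57.5 kcal/mol.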